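Let me start from what is drawn: `O=[c:7]1[o:4][n:5][c:1](-[c:6]2ccccc2C2CCCC2)[o:2]1>>O=[C:7]=[O:4].c1cc[c:6]([N:5]=[C:1]=[O:2])c(C2CCCC2)c1`.

C6-N5 has to form. C6-C1 has to break, and so do N5-O4 and C7-O2. That makes one bond formed and three broken. The ring as drawn has five atoms: C7, O4, N5, C1 and O2. C7 carries the exocyclic oxygen. C1 carries the benzene ring through C6. A cyclopentyl group stands on that benzene ring, next to C6, and I find it unchanged on the right of the arrow. So C6 leaves C1 and ends up on N5. C1-O2 rises to a double bond. O4-C7 rises to a double bond too. On the right I have two molecules, `O=C=O` and `O=C=Nc1ccccc1C1CCCC1`. The step drawn here, read from left to right, is a loss of carbon dioxide from a dioxazolone to an isocyanate (the Lossen type).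

The saddle point and the minima on both sides were optimised at B3LYP-D3(BJ)/def2-SVP in the gas phase. Every other level is a single point on those geometries. I have two questions. How high does the saddle point stand at each level? And how far apart are the numbers from level to level?

Barriers now. Unless something else is named, an energy here is an electronic energy at B3LYP-D3(BJ)/def2-SVP in the gas phase, and a barrier is counted from the reactant at its lowest located minimum. Where the geometry was found, the calculation gives a barrier in electronic energy above the reactant at its lowest located minimum at B3LYP-D3(BJ)/def2-SVP in the gas phase that comes to 38.4 kcal/mol. I take the other levels name by name, basis set by basis set. Next comes a barrier in electronic energy above the reactant at its lowest located minimum at B3LYP/6-31G(d)//B3LYP-D3(BJ)/def2-SVP in the gas phase that comes to 39.5 kcal/mol. Then I write down a barrier in electronic energy above the reactant at its lowest located minimum at M06-2X/6-31G(d)//B3LYP-D3(BJ)/def2-SVP in the gas phase that comes to 49.4 kcal/mol. The same name with its other basis set brings a barrier in electronic energy above the reactant at its lowest located minimum at M06-2X/def2-TZVP//B3LYP-D3(BJ)/def2-SVP in the gas phase that comes to 47.3 kcal/mol. One name remains, and I note a barrier in electronic energy above the reactant at its lowest located minimum at ωB97X-D/def2-SVP//B3LYP-D3(BJ)/def2-SVP in the gas phase that comes to 46.1 kcal/mol. Its partner shows a barrier in electronic energy above the reactant at its lowest located minimum at ωB97X-D/def2-TZVP//B3LYP-D3(BJ)/def2-SVP in the gas phase that comes to 43.4 kcal/mol.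

Now the reaction energies, in the same order. I begin where the geometry was found, with a reaction energy in electronic energy between the separate, relaxed molecules of the two sides at B3LYP-D3(BJ)/def2-SVP in the gas phase that comes to -42.6 kcal/mol. Beside it I put a reaction energy in electronic energy between the separate, relaxed molecules of the two sides at B3LYP/6-31G(d)//B3LYP-D3(BJ)/def2-SVP in the gas phase that comes to -40.7 kcal/mol. Then comes a reaction energy in electronic energy between the separate, relaxed molecules of the two sides at M06-2X/6-31G(d)//B3LYP-D3(BJ)/def2-SVP in the gas phase that comes to -34.1 kcal/mol. Its partner has a reaction energy in electronic energy between the separate, relaxed molecules of the two sides at M06-2X/def2-TZVP//B3LYP-D3(BJ)/def2-SVP in the gas phase that comes to -41.4 kcal/mol. For the last name I write a reaction energy in electronic energy between the separate, relaxed molecules of the two sides at ωB97X-D/def2-SVP//B3LYP-D3(BJ)/def2-SVP in the gas phase that comes to -41.6 kcal/mol. The computed value with its other basis set is a reaction energy in electronic energy between the separate, relaxed molecules of the two sides at ωB97X-D/def2-TZVP//B3LYP-D3(BJ)/def2-SVP in the gas phase that comes to -44.2 kcal/mol.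

One question is left: how far does each barrier stand from the one at the geometry's own level? I keep my order and take the levels one at a time. Set against B3LYP-D3(BJ)/def2-SVP, M06-2X/6-31G(d)//B3LYP-D3(BJ)/def2-SVP raises the barrier, counted from the reactant at its lowest located minimum, by 11.0 kcal/mol, both in electronic energy in the gas phase. I write that down and go on to its partner. Set against B3LYP-D3(BJ)/def2-SVP, M06-2X/def2-TZVP//B3LYP-D3(BJ)/def2-SVP raises the barrier, counted from the reactant at its lowest located minimum, by 8.9 kcal/mol, both in electronic energy in the gas phase. One name is left, with its two basis sets. Set against B3LYP-D3(BJ)/def2-SVP, ωB97X-D/def2-SVP//B3LYP-D3(BJ)/def2-SVP raises the barrier, counted from the reactant at its lowest located minimum, by 7.7 kcal/mol, both in electronic energy in the gas phase. I close with the second of that pair. Set against B3LYP-D3(BJ)/def2-SVP, ωB97X-D/def2-TZVP//B3LYP-D3(BJ)/def2-SVP raises the barrier, counted from the reactant at its lowest located minimum, by 5.0 kcal/mol, both in electronic energy in the gas phase.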